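The bonds to be made and broken are read from the labelled atoms of the drawn reaction, `C/[C:2](C1OCCO1)=[S+:6]\[O-:3].N#CC[C:1]#[CH:7]>>C[C@:2]1(C2OCCO2)[S:6][O:3][C:1](CC#N)=[CH:7]1`.

The step drawn here, read from left to right, is a 1,3-dipolar cycloaddition of a sulfine (a thiocarbonyl oxide) to an alkyne. This sulfine has two forms, and this step starts from the one with the larger group on carbon across from the oxygen; its barrier and reaction energy count from that form alone.

C2-C7 and O3-C1 are the new bonds, and no bond is drawn as lost outright. C2-S6 drops to a single bond, and C7-C1 drops to a double bond. The sulfine `C/[C:2](=[S+:6]\[O-:3])C1OCCO1` has C2 as its carbon end, bearing a methyl group and a dioxolane ring attached through the ring carbon between its two oxygens; S6 carries the formal positive charge and O3 the formal negative charge. In the alkyne `[CH:7]#[C:1]CC#N`, C7 bears a hydrogen, and C1 bears a methylene group that leads on to the cyano group. The product `C[C@@:2]1(C2OCCO2)[CH:7]=[C:1](CC#N)[O:3][S:6]1` has no formal charge at S6 or O3 and holds a ring of five atoms, in the drawn sequence C2, S6, O3, C1, C7. C2 carries four different substituents there, and the drawing gives it one configuration.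

The geometries are those optimised in the gas phase, and a solvent model enters by single-point energies on them; a barrier is counted from the separated molecules; one level serves throughout, B3LYP-D3(BJ)/def2-SVP, and the energies are electronic. The barrier of this step is 11.3 kcal/mol in the gas phase, 14.9 kcal/mol in a conductor-like polarizable continuum model of acetonitrile; that makes a shift of +3.6 kcal/mol. Taking the 695 counted steps of the class together, the median shift of the barrier is +3.1 kcal/mol; eight of ten lie between +1.5 kcal/mol and +4.2 kcal/mol; this step, itself counted, lies within that span. If a further step of this class is in question, the barrier in the gas phase plus 3.1 kcal/mol serves as the estimate of the one in the conductor-like model of acetonitrile, plus or minus 1.6 kcal/mol, the farthest that the span runs from its median; the margin takes up the spread of the shift: how near a continuum model comes to a real solvent is another matter; the margin of this class is larger than half of its median shift (1.6 kcal/mol against 3.1 kcal/mol): in eight of ten counted steps the barrier shifts the same way, by +1.5 kcal/mol at one end and +4.2 kcal/mol at the other. This step's barrier by the rule is 11.3 kcal/mol plus 3.1 kcal/mol, which is 14.4 kcal/mol, and the calculation in the conductor-like model of acetonitrile has 14.9 kcal/mol, so that 0.5 kcal/mol lies between the two, inside the margin; without the 3.1 kcal/mol of the rule the gap is 3.6 kcal/mol. A basis as small as def2-SVP describes oxidised sulfur poorly. On the same geometries the more reliable ωB97M-V/def2-TZVP gives this step a gas-phase barrier of 21.6 kcal/mol.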